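Let us start with what stands on the board before any arrow goes in. One partner is `CCC[C:8]#[N+:6][S-:4]`: a propyl chain sits on C8, C8 is triple-bonded to N6, N6 carries a formal plus charge, and S4, the terminal atom, carries a formal minus charge. The other partner is `C[C:2](CC#N)=[CH2:9]`: C2 bears a methyl group and a cyanomethyl group, and C9 is a bare methylene end, joined to C2 by the double bond. We have two reacting ends on each molecule, and there are two ways to pair them. In one pairing, `CCC[C:8]#[N+:6][S-:4].C[C:2](CC#N)=[CH2:9]>>CCC[C:8]1=[N:6][S:4][CH2:9][C@@:2]1(C)CC#N`, C8-C2 and S4-C9 form, and we call this the substituted carbon at carbon path. In the other, `CCC[C:8]#[N+:6][S-:4].C[C:2](CC#N)=[CH2:9]>>CCC[C:8]1=[N:6][S:4][C@@:2](C)(CC#N)[CH2:9]1`, C8-C9 and S4-C2 form, and this is the substituted carbon at sulfur path. Either way two bonds form and a five-membered ring closes. On both paths C2-C9 drops to a single bond and C8-N6 drops to a double bond. In `CCCC1=NSC[C@@]1(C)CC#N` the carbon bearing the methyl and cyanomethyl groups stands next to the ring carbon with the propyl chain; in `CCCC1=NS[C@@](C)(CC#N)C1` it stands next to sulfur.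

What would one expect from these drawings alone? The forecaster assumed that the alkene would behave as an ordinary alkyl-substituted olefin. It reasoned that both frontier orbitals of that alkene would have their larger lobe on C9. The forecaster judged that sulfur would be the softer terminus and would tolerate a substituted carbon at its long bond. The forecaster thought that C8 would form a short and directional bond and would need the open methylene carbon. With C8 on C2, the propyl chain should be pressed against the methyl and cyanomethyl groups. With S4 on C2, the branching should be pushed away from that part of the ring. The forecaster argued that the orbital pattern and this picture of the groups would point the same way. The forecaster expected that the path with the substituted carbon at sulfur would have the lower barrier. It also guessed a figure for the gap between the two barriers.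

For the energies, unless something else is named, an energy here is an electronic energy at ωB97M-V/def2-TZVP on geometries from B3LYP-D3(BJ)/def2-SVP in the gas phase, and a barrier is counted from the separated molecules. On the ordering of the two paths, the blind forecast that the substituted carbon at sulfur path would have the lower barrier holds: the barrier in electronic energy above the separated molecules at ωB97M-V/def2-TZVP//B3LYP-D3(BJ)/def2-SVP in the gas phase on the substituted carbon at sulfur path, 9.0 kcal/mol, is lower than that on the substituted carbon at carbon path, 12.6 kcal/mol. The blind forecast of 3.0 kcal/mol for the gap by which the substituted carbon at sulfur path would lie below the other, both barriers taken in electronic energy above the separated molecules at ωB97M-V/def2-TZVP//B3LYP-D3(BJ)/def2-SVP in the gas phase, came out 0.6 kcal/mol too small, which counts as a hit.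

Now we walk each path up to its saddle point. By bond order is meant the Wiberg bond order in the IAO basis, by charge the IAO charge, at B3LYP-D3(BJ)/def2-SVP. We take the pairing of C8 with C2 now. The saddle point shows lengths of 2.29 Å for C8-C2 and 2.64 Å for S4-C9 at the transition state of the substituted carbon at carbon path. At the transition state of the substituted carbon at carbon path, S4-C9 and C8-C2 are about equally far along. Over at the other pairing, the optimised structure has lengths of 2.18 Å for C8-C9 and 2.78 Å for S4-C2 at the transition state of the substituted carbon at sulfur path. The transition state is early in both paths.

Now the product side of each saddle point, the two rings. The reaction energy in electronic energy between the separate, relaxed molecules of the two sides at ωB97M-V/def2-TZVP//B3LYP-D3(BJ)/def2-SVP in the gas phase on the substituted carbon at carbon path, -49.3 kcal/mol, is higher than that on the substituted carbon at sulfur path, -50.7 kcal/mol.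

Back on the common zero, we set the two saddle points side by side. The barrier in electronic energy above the separated molecules at ωB97M-V/def2-TZVP//B3LYP-D3(BJ)/def2-SVP in the gas phase of the substituted carbon at carbon path lies 3.6 kcal/mol above that of the substituted carbon at sulfur path. The substituted carbon at sulfur path is favoured over the substituted carbon at carbon path, of the paths computed. A second pair of barriers goes on the board: the barrier in electronic energy above the separated molecules at B3LYP-D3(BJ)/def2-SVP in the gas phase on the substituted carbon at sulfur path, 3.0 kcal/mol, is lower than that on the substituted carbon at carbon path, 6.9 kcal/mol.

What sets the two saddle points apart in their charges? We begin with the carbon terminus: the charge on C8 at the transition state of the substituted carbon at carbon path, 0.09 e, is more negative than that at the transition state of the substituted carbon at sulfur path, 0.14 e. On the alkene carbons, the saddle point with C8 meeting C2 shows -0.01 e on C2 at the transition state of the substituted carbon at carbon path and -0.29 e on C9. The saddle point with C8 meeting C9 shows 0.04 e on C2 at the transition state of the substituted carbon at sulfur path and -0.33 e on C9. Then the sulfur terminus: the charge on S4 at the transition state of the substituted carbon at sulfur path, -0.03 e, is more negative than that at the transition state of the substituted carbon at carbon path, 0.05 e.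

Does the charge on S4 at the transition state go along with the barrier here?

In this pair the lower barrier in electronic energy above the separated molecules at ωB97M-V/def2-TZVP//B3LYP-D3(BJ)/def2-SVP in the gas phase goes with the more negative charge on S4 at the transition state.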